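`[CH2:1]=[N+:9]=[N-:5].C[C:6]#[C:2]CC#N`

Across four alkynes that differ only in the group on C2, how far does the barrier of the addition of diazomethane move, and which other quantity changes along with it?

The shared reaction can be read on the cyanomethyl member, `[CH2:1]=[N+:9]=[N-:5].C[C:6]#[C:2]CC#N>>C[C:6]1=[C:2](CC#N)[CH2:1][N:9]=[N:5]1`. Diazomethane, `[CH2:1]=[N+:9]=[N-:5]`, brings its carbon as C1, its central nitrogen as N9 and its terminal nitrogen as N5. The alkyne brings C2, which bears the group that varies, and C6, which bears a methyl group in every member. Two bonds form, C1-C2 and N5-C6. In the same step C1-N9 drops to a single bond and C2-C6 drops to a double bond. At the transition state the reacting atoms form a ring of five atoms, in all four members. The drawn product, `C[C:6]1=[C:2](CC#N)[CH2:1][N:9]=[N:5]1`, holds both nitrogens in its ring, and read around that ring the atoms run C1, N9, N5, C6, C2.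

The variation sits directly on a reacting atom, C2. In the cyanomethyl member, `C[C:6]#[C:2]CC#N`, a saturated methylene carbon stands between C2 and the cyano group. In the other three a benzene ring is bonded directly to C2. The 4-(methoxycarbonyl)phenyl member, `C[C:6]#[C:2]c1ccc(C(=O)OC)cc1`, and the 4-acetylphenyl member, `C[C:6]#[C:2]c1ccc(C(C)=O)cc1`, carry a carbonyl group para to that bond, as an ester in the former and a ketone in the latter. The 3-cyanophenyl member, `C[C:6]#[C:2]c1cccc(C#N)c1`, carries a cyano group meta to it. As drawn, then, one member has a saturated carbon on C2 and three have a ring carbon there, while the cyano group links the cyanomethyl member to the 3-cyanophenyl member. Does the barrier separate the saturated carbon from the ring carbon? Do the three ring members differ among themselves?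

The level is ωB97M-V/def2-TZVP//B3LYP-D3(BJ)/def2-SVP in the gas phase, the energies are given in electronic energy and a barrier is counted from the complex of the two partners, unless something else is named. The computed barriers come out in rising order of the barrier in electronic energy above the complex of the two partners at ωB97M-V/def2-TZVP//B3LYP-D3(BJ)/def2-SVP in the gas phase: the cyanomethyl member, 20.9 kcal/mol; the 3-cyanophenyl member, 22.0 kcal/mol, and the 4-(methoxycarbonyl)phenyl member, 22.0 kcal/mol, and the 4-acetylphenyl member, 22.1 kcal/mol, about the same. For the whole series the calculation gives a range of 1.2 kcal/mol between the lowest and the highest value of the barrier in electronic energy above the complex of the two partners at ωB97M-V/def2-TZVP//B3LYP-D3(BJ)/def2-SVP in the gas phase in the series.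

Which other quantity changes from member to member along with the barrier? Take the reaction energy. Every path ends in the same kind of ring, and only the group on C2 distinguishes one product from another. The computed values stand in rising order of the reaction energy in electronic energy between the minima at the two ends of the path at ωB97M-V/def2-TZVP//B3LYP-D3(BJ)/def2-SVP in the gas phase: the cyanomethyl member, -53.1 kcal/mol; the 4-(methoxycarbonyl)phenyl member, -51.9 kcal/mol, and the 4-acetylphenyl member, -51.9 kcal/mol, and the 3-cyanophenyl member, -51.6 kcal/mol, about the same.

Next comes the geometry of the saddle point, and with it the distance between the two carbons that bond across the ring. One optimised structure has C1-C2 at 2.24 Å at the transition state of the cyanomethyl member. The other three have C1-C2 at 2.25 Å at the transition state of the 4-(methoxycarbonyl)phenyl member, C1-C2 at 2.25 Å at the transition state of the 4-acetylphenyl member and C1-C2 at 2.25 Å at the transition state of the 3-cyanophenyl member.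

A distance is one measure of a forming bond, and electron sharing is another. By bond order is meant the Wiberg bond order in the IAO basis, at B3LYP-D3(BJ)/def2-SVP. How far have the two forming bonds come at the transition state? On average the two forming bonds stand at 26% of their change in bond order at the transition state of the cyanomethyl member, and on average the two forming bonds stand at 27% of their change in bond order at the transition state of the 4-(methoxycarbonyl)phenyl member. On average the two forming bonds stand at 27% of their change in bond order at the transition state of the 4-acetylphenyl member, and on average the two forming bonds stand at 27% of their change in bond order at the transition state of the 3-cyanophenyl member. On the position of the saddle point along the path, the transition state is early in all four members.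

What do the single bonds look like, one member from each drawn grouping? C1-C2 has covered 30% of the way to its product bond order at the transition state of the cyanomethyl member, and N5-C6 has covered 22% of the way to its product bond order. C1-C2 has covered 29% of the way to its product bond order at the transition state of the 3-cyanophenyl member, and N5-C6 has covered 24% of the way to its product bond order.

How evenly do the two forming bonds share the change in each member? The calculation finds a synchronicity of 0.85 at the transition state of the cyanomethyl member, and beside it a synchronicity of 0.91 at the transition state of the 4-(methoxycarbonyl)phenyl member. The remaining two members show a synchronicity of 0.91 at the transition state of the 4-acetylphenyl member and a synchronicity of 0.90 at the transition state of the 3-cyanophenyl member.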